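The bonds to be made and broken are read from the labelled reaction `COC(=O)[C@H]1[C@H](C(F)(F)F)[C@@H:3]2[C:6](=O)[O:7][C@H:9]1[CH:1]=[CH:8]2>>O=[C:6]=[O:7].COC(=O)[C@H]1[C@H](C(F)(F)F)[CH:3]=[CH:8][CH:1]=[CH:9]1`. The step drawn here, read from left to right, is a retro-Diels-Alder loss of carbon dioxide from the bicyclic adduct of a 2-pyrone and an alkene. Two bonds break, C3-C6 and C9-O7, and both belong to one bridge of the reactant. That reactant is a bicyclic lactone with C3 and C9 as its bridgehead carbons. Three bridges of two atoms each join these bridgeheads: C6 and O7, which form the lactone link; C8 and C1, the two carbons of the ring double bond; and a pair of saturated carbons that bear the substituents. The carbon of that pair bonded to C3 carries a trifluoromethyl group, and the carbon bonded to C9 carries a methyl ester group. C3 and C9 each bear one hydrogen and are stereocentres in the reactant. The product side holds two molecules. One is carbon dioxide, built from C6, O7 and the carbonyl oxygen that C6 already carries. With C3-C6 and C9-O7 gone, O7-C6 rises to a double bond. The other is a six-membered carbocycle with two carbon-carbon double bonds. Its ring atoms are C3, C8, C1, C9 and the two substituted carbons. C3-C8 rises to a double bond, and so does C1-C9, while C8-C1 drops to a single bond. No bond forms between atoms that are apart in the reactant. As double-bond carbons, C3 and C9 are no stereocentres in the product. Throughout this class one molecule becomes two; both reaction energies are differences between the separate, relaxed molecules of the two sides, product side less reactant side; a single level serves throughout, B3LYP-D3(BJ)/def2-SVP in the gas phase, for geometries and harmonic frequencies too. A correction of -3.4 kcal/mol leads from this step's reaction energy of -3.5 kcal/mol in electronic energy to -6.9 kcal/mol with zero-point energy. The correction is a change in zero-point energy, the energy that every vibration keeps even at absolute zero: two molecules made from one have fewer vibrations together than the one had. Over 8,144 computed steps of every class in which one molecule becomes two (up to 24 non-hydrogen atoms), the corrections have their median at -3.8 kcal/mol; -5.0 kcal/mol to -2.4 kcal/mol holds four in five; where no class is known, take 3.8 kcal/mol off the electronic reaction energy and keep a margin of 1.4 kcal/mol. Within the class, over 384 counted steps, the correction has its median at -3.6 kcal/mol; -3.8 kcal/mol to -3.1 kcal/mol holds four of five; the step told here stands inside that range. For a further step of the class: take 3.6 kcal/mol off its electronic reaction energy to obtain the one with zero-point energy; margin 0.5 kcal/mol (how far that range reaches from its median); a margin here is on the correction alone, not on the reaction energy's own accuracy. On this step, by the count of molecules alone, -3.5 kcal/mol less 3.8 kcal/mol gives -7.3 kcal/mol, 0.4 kcal/mol from the computed -6.9 kcal/mol: inside the count's margin of 1.4 kcal/mol. The class's rule, worked likewise: -3.5 kcal/mol less 3.6 kcal/mol gives -7.1 kcal/mol, 0.2 kcal/mol from the computed -6.9 kcal/mol, inside the class's margin of 0.5 kcal/mol; of the two the class's rule lands nearer.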